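`CO[C:4]1=[CH:2][CH:8]=[CH:7][C@@H:6]1[SiH3:9]`

Both structures are cyclopentadienes with a silyl group on the saturated ring carbon C6: the methoxy member `CO[C:4]1=[CH:2][CH:8]=[CH:7][C@@H:6]1[SiH3:9]` and the (trimethylsilyl)methyl member `C[Si](C)(C)C[C:4]1=[CH:2][CH:8]=[CH:7][C@H:6]1[SiH3:9]`. The ring runs C4, C2, C8, C7, C6 and closes back on C4, so C6 and C4 are neighbours. The group that varies stands on C4. In the step, Si9-C4 forms and Si9-C6 breaks. The atom that gains the bond is thus the atom that bears the change. The methoxy oxygen is bonded straight to C4, while in the other member a methylene carbon links C4 to the trimethylsilyl unit.

What should this one change do to the barrier? The forecaster reasoned that the methoxy oxygen would be conjugated with the diene in the reactant. It expected that conjugation to be lost once C4 became a saturated carbon bearing oxygen and silicon, and it judged that loss to be the main contribution. The forecaster thought the (trimethylsilyl)methyl group would have no such conjugation to lose. The forecaster concluded that the (trimethylsilyl)methyl member would have the lower barrier, and it guessed a figure for the gap.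

Energies are given in electronic energy at ωB97M-V/def2-TZVP//B3LYP-D3(BJ)/def2-SVP in the gas phase, unless something else is named, and a barrier is counted from the reactant at its lowest located minimum. The blind forecast that the (trimethylsilyl)methyl member would have the lower barrier holds: the barrier in electronic energy above the reactant at its lowest located minimum at ωB97M-V/def2-TZVP//B3LYP-D3(BJ)/def2-SVP in the gas phase for the methoxy member, 19.3 kcal/mol, is higher than that for the (trimethylsilyl)methyl member, 13.2 kcal/mol. On the size of the gap, the blind forecast of 3.0 kcal/mol for the gap by which the (trimethylsilyl)methyl member would lie below the other, both barriers taken in electronic energy above the reactant at its lowest located minimum at ωB97M-V/def2-TZVP//B3LYP-D3(BJ)/def2-SVP in the gas phase, came out 3.1 kcal/mol too small. Set side by side in the calculation, the barrier in electronic energy above the reactant at its lowest located minimum at ωB97M-V/def2-TZVP//B3LYP-D3(BJ)/def2-SVP in the gas phase of the (trimethylsilyl)methyl member lies 6.1 kcal/mol below that of the methoxy member.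

What do the two transition states look like? The charges are IAO charges and the bond orders are of Wiberg's kind, in the IAO basis, at B3LYP-D3(BJ)/def2-SVP. Taking Si9-C4 and Si9-C6 as a pair, the mean share of their change in bond order that the two forming and breaking bonds have made at the transition state of the methoxy member, 60%, is larger than that at the transition state of the (trimethylsilyl)methyl member, 52%. Along the path, the transition state of the methoxy member is late, and the transition state of the (trimethylsilyl)methyl member is central.

What of the atom that carries the change? At C4, the carbon that takes up the silyl group, the charge on C4 at the transition state of the methoxy member, 0.09 e, is more positive than that at the transition state of the (trimethylsilyl)methyl member, -0.08 e. Turning to the atom that migrates, the atom it leaves and the balance of the two bonds, the two members are about the same in the charge on Si9, the charge on C6 and the synchronicity, all at the transition state.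

Where does each step end? In both products C4 is a saturated ring carbon holding the silyl group and the varied group, and C2-C8 and C6-C7 are the double bonds as drawn. At the close of the step, the reaction energy in electronic energy between the separate, relaxed molecules of the two sides at ωB97M-V/def2-TZVP//B3LYP-D3(BJ)/def2-SVP in the gas phase for the (trimethylsilyl)methyl member, 4.3 kcal/mol, is lower than that for the methoxy member, 14.1 kcal/mol.

Last comes the pair of barriers at the level of the geometries, where the barrier in electronic energy above the reactant at its lowest located minimum at B3LYP-D3(BJ)/def2-SVP in the gas phase for the methoxy member, 20.9 kcal/mol, is higher than that for the (trimethylsilyl)methyl member, 14.9 kcal/mol.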